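`C[N:2]=[N+:5]=[N-:4].CC(=O)[C:8](C)=[CH2:3]`

The bonds to be made are N2-C3 and N4-C8, in the step `C[N:2]=[N+:5]=[N-:4].CC(=O)[C:8](C)=[CH2:3]>>CC(=O)[C@@:8]1(C)[N:4]=[N:5][N:2](C)[CH2:3]1`. As drawn, from left to right, this step is a 1,3-dipolar cycloaddition of an azide to an alkene. In the azide `C[N:2]=[N+:5]=[N-:4]`, N2 carries the methyl group, N5 is the central nitrogen with the formal positive charge, and N4 is the terminal nitrogen with the formal negative charge. In the alkene `[CH2:3]=[C:8](C)C(C)=O`, C3 is the methylene end, and C8 carries a methyl group and the carbonyl group. N2 bonds to C3 and N4 bonds to C8, and the three nitrogens and the two carbons close a five-membered ring in `CC(=O)[C@:8]1(C)[CH2:3][N:2](C)[N:5]=[N:4]1`. None of the drawn bonds is broken outright: C3-C8 drops to a single bond, and N2-N5 drops to a single bond.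

The geometry comes from B3LYP-D3(BJ)/def2-SVP: the saddle point and the minima on both sides were optimised there, and every other level in this account is a single point on those structures. At the saddle point the reacting atoms form a ring of five atoms, and the arrangement is s-cis: the oxygen of the non-reacting carbonyl group on C8 stands on the same side of its bond to C8 as the double bond C3-C8. What happens to the barrier on going to M06-2X/def2-TZVP, and what on going to ωB97X-D/def2-TZVP? How high is it at each of the three levels?

Unless something else is named, an energy here is an electronic energy at B3LYP-D3(BJ)/def2-SVP in the gas phase and a barrier is counted from the separated molecules. From B3LYP-D3(BJ)/def2-SVP to M06-2X/def2-TZVP//B3LYP-D3(BJ)/def2-SVP the barrier, counted from the separated molecules, rises by 8.1 kcal/mol; both barriers are in electronic energy in the gas phase. In the other single-point calculation, from B3LYP-D3(BJ)/def2-SVP to ωB97X-D/def2-TZVP//B3LYP-D3(BJ)/def2-SVP the barrier, counted from the separated molecules, rises by 8.1 kcal/mol; both barriers are in electronic energy in the gas phase. Keeping the structures of the saddle point and of the minima on both sides as B3LYP-D3(BJ)/def2-SVP gave them, the barrier in electronic energy above the separated molecules in the gas phase is 10.6 kcal/mol at B3LYP-D3(BJ)/def2-SVP, 18.7 kcal/mol at M06-2X/def2-TZVP and 18.7 kcal/mol at ωB97X-D/def2-TZVP.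

The other end of the path raises a further question: how much energy separates the two starting molecules from the ring? The optimised minima give a -27.9 kcal/mol reaction energy at B3LYP-D3(BJ)/def2-SVP in the gas phase, in electronic energy, between the separate, relaxed molecules of the two sides. Next comes a -27.2 kcal/mol reaction energy at M06-2X/def2-TZVP//B3LYP-D3(BJ)/def2-SVP in the gas phase, in electronic energy, between the separate, relaxed molecules of the two sides. The third value is a -27.8 kcal/mol reaction energy at ωB97X-D/def2-TZVP//B3LYP-D3(BJ)/def2-SVP in the gas phase, in electronic energy, between the separate, relaxed molecules of the two sides.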